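Look at what sits where. In `C[C:1]#[N:6]` a methyl group stands on C1, and C1 carries N6 through a triple bond, with nothing else on N6. In `C=[CH:7][N:8]=O` C7 carries a methylene end and N8, and N8 carries the oxygen of the nitroso group. Four atoms are yours to watch: C1, N6, C7 and N8.

Now the whole step as drawn: `C[C:1]#[N:6].C=[CH:7][N:8]=O>>C=[CH:7]/[C:1](C)=[N:6]\[N:8]=O`. What has to happen? Read the two sides against each other. C1-C7 forms and N6-N8 forms, so the vinyl group ends up on C1 and the nitroso group on N6. C7-N8 breaks. C1-N6 drops to a double bond. And what shape do the reacting atoms take at the saddle point? There they form a ring of four atoms.

This saddle point and the minima on both sides were optimised at B3LYP-D3(BJ)/def2-SVP in the gas phase. Every other level you meet today is a single point on those geometries. Two questions are open. What does going to each other level do to the barrier? And how high is the barrier at each level?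

Throughout, energies are given in electronic energy at B3LYP-D3(BJ)/def2-SVP in the gas phase, unless something else is named, and a barrier is counted from the separated molecules.

Take the shifts in the order that the names suggest. Which level comes first? The one that keeps the basis set of the geometry's own level. The calculation finds that, in electronic energy in the gas phase, the change from B3LYP-D3(BJ)/def2-SVP to B3LYP/def2-SVP//B3LYP-D3(BJ)/def2-SVP raises the barrier, counted from the separated molecules, by 4.7 kcal/mol. Two levels remain, and each carries another basis set. Next in line, as computed, in electronic energy in the gas phase, the change from B3LYP-D3(BJ)/def2-SVP to M06-2X/def2-TZVP//B3LYP-D3(BJ)/def2-SVP raises the barrier, counted from the separated molecules, by 11.0 kcal/mol. Then the remaining level: in the calculation, in electronic energy in the gas phase, the change from B3LYP-D3(BJ)/def2-SVP to ωB97M-V/def2-TZVP//B3LYP-D3(BJ)/def2-SVP raises the barrier, counted from the separated molecules, by 10.4 kcal/mol.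

And the barriers themselves, in the same order of levels? Computed level by level, on the geometries optimised at B3LYP-D3(BJ)/def2-SVP, the saddle point's and those of the minima on both sides, the barrier in electronic energy above the separated molecules in the gas phase comes to 45.4 kcal/mol at B3LYP-D3(BJ)/def2-SVP, 50.1 kcal/mol at B3LYP/def2-SVP, 56.4 kcal/mol at M06-2X/def2-TZVP and 55.8 kcal/mol at ωB97M-V/def2-TZVP.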